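Start with the groups you can read off the reaction as drawn, `C[N:6](O)[CH3:4].N[CH:5]=[CH2:3]>>C[N:6](O)[CH:5](N)[CH2:3][CH3:4]`: N6 carries a hydroxyl group and an unlabelled methyl group beside the methyl carbon C4, and the double bond C5-C3 has an amino group on C5. In this step, as in every member of its class, a carbon-carbon bond forms, a carbon-nitrogen bond forms, a carbon-nitrogen bond breaks and a carbon-carbon double bond becomes a single bond; the members are steps that start from two molecules, all from a public data set and recomputed here. The class takes in which changing bonds share an atom and leaves out all else in a structure; in size the members go up to 10 non-hydrogen atoms.

What are the two molecules here? The one that holds N6, `C[N:6]([CH3:4])O`, is a hydroxylamine, and you can see that C4 has three hydrogens. The one that holds C5 and C3, `[CH2:3]=[CH:5]N`, is vinylamine: C3 is a methylene end with two hydrogens, and C5 has one hydrogen. Neither molecule carries a formal charge.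

Which bonds change, and between which atoms? C4-N6 breaks, so the methyl carbon C4 parts from its nitrogen. C4-C3 forms at the methylene end of vinylamine. N6-C5 forms at the carbon with the amino group, and C5-C3 drops to a single bond.

What do the reacting atoms make at the saddle point? C4, C3, C5 and N6 form a ring of four atoms there.

And what is new in the product, `[CH3:4][CH2:3][CH:5](N)[N:6](C)O`? C5 now bears two nitrogens, N6 and the amino nitrogen, and C3 with C4 makes an ethyl group on C5.

In this class two molecules meet at the saddle point; level, geometries and harmonic frequencies: B3LYP-D3(BJ)/def2-SVP; ideal gases, 298.15 K, 1 atm each; barriers count from the separated molecules. To reach a free energy of activation the electronic barrier is corrected for zero-point energy, for thermal enthalpy and, through minus the temperature times its change, for entropy. For this step the calculation gives 75.9 kcal/mol in electronic energy and 87.5 kcal/mol in free energy: its correction is +11.6 kcal/mol. Taken alone the entropy term amounts to +12.9 kcal/mol; joining two freely moving molecules into one unit at the saddle point trades translation and rotation for vibration. Among 210 steps of this class the correction runs from +12.6 kcal/mol to +15.5 kcal/mol in four cases of five, with +14.1 kcal/mol as its median; the step told here lies under that range. For a further step of the class: its electronic barrier plus 14.1 kcal/mol, margin 1.5 kcal/mol: enough in at least four of five counted steps. For this step the sum is 90.0 kcal/mol, the computed barrier 87.5 kcal/mol: a gap of 2.5 kcal/mol, outside the margin.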